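`C[C:6](=O)/[C:4](N)=[CH:7]\[C:3](N)=O`

Four atoms, C3, C4, C6 and C7, make up the ring of reacting atoms at the saddle point of `C[C:6](=O)/[C:4](N)=[CH:7]\[C:3](N)=O>>C[C:6](=O)[C:3](N)=O.N[C:4]#[CH:7]`. Take the drawing atom by atom. C4 carries the amino group and the carbonyl carbon C6 of the acetyl group, and C7 carries the amide carbon C3. C3-C6 forms. C3-C7 breaks, and C6-C4 breaks. C4-C7 is drawn double on the left and triple on the right. The amide carbon ends on C6, and C4 and C7 end as a separate molecule with the amino group.

A barrier for this step is a barrier at some level, and a sceptic wants that level named. The saddle point and the minima on both sides were optimised at B3LYP-D3(BJ)/def2-SVP, and every other level named below is a single point on those geometries. Three things are open. How high is the barrier at the geometry's own level? What do the remaining levels give for it? How far does each lie from the geometry's own level?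

The energies need a convention: unless something else is named, an energy here is an electronic energy at B3LYP-D3(BJ)/def2-SVP in the gas phase, and a barrier is counted from the minimum at the reactant end of the path. Start with the level of the geometry, where the calculation arrives at a barrier of 98.6 kcal/mol in electronic energy above the minimum at the reactant end of the path at B3LYP-D3(BJ)/def2-SVP in the gas phase. What does B3LYP/def2-SVP give on those structures? This single point comes to a barrier of 99.3 kcal/mol in electronic energy above the minimum at the reactant end of the path at B3LYP/def2-SVP//B3LYP-D3(BJ)/def2-SVP in the gas phase. And what of ωB97M-V/def2-TZVP, with another functional and another basis set? Here the calculation has a barrier of 99.6 kcal/mol in electronic energy above the minimum at the reactant end of the path at ωB97M-V/def2-TZVP//B3LYP-D3(BJ)/def2-SVP in the gas phase.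

What separates the minima on the two sides of the path? The geometry's own level yields a reaction energy in electronic energy between the minima at the two ends of the path at B3LYP-D3(BJ)/def2-SVP in the gas phase that comes to 39.5 kcal/mol. Next stands a reaction energy in electronic energy between the minima at the two ends of the path at B3LYP/def2-SVP//B3LYP-D3(BJ)/def2-SVP in the gas phase that comes to 38.4 kcal/mol. Then comes a reaction energy in electronic energy between the minima at the two ends of the path at ωB97M-V/def2-TZVP//B3LYP-D3(BJ)/def2-SVP in the gas phase that comes to 37.9 kcal/mol.

Now the sceptic can ask for the distances. What does the dispersion term do to the barrier? At B3LYP-D3(BJ)/def2-SVP, in electronic energy, the D3(BJ) dispersion term moves the barrier, counted from the minimum at the reactant end of the path, by 0.7 kcal/mol, which counts as about the same. And how far does the remaining level stand from the geometry's own? Going from B3LYP-D3(BJ)/def2-SVP to ωB97M-V/def2-TZVP//B3LYP-D3(BJ)/def2-SVP, in electronic energy in the gas phase, moves the barrier, counted from the minimum at the reactant end of the path, by 0.9 kcal/mol, which counts as about the same.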